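The bonds to be made can be read straight off `[CH2:1]=[S+:7][O-:3].O=C/[CH:9]=[CH:4]/c1ccco1>>O=C[C@H:9]1[CH2:1][S:7][O:3][C@@H:4]1c1ccco1`: C1-C9 and O3-C4 are the new bonds. Two double bonds are used up to pay for them: C1-S7 drops to a single bond and C9-C4 drops to a single bond. S7-O3 is drawn as a single bond on both sides of the arrow. As drawn, from left to right, this step is a 1,3-dipolar cycloaddition of a sulfine (a thiocarbonyl oxide) to an alkene.

The sulfur partner is a bare three-atom unit. C1 is a methylene end with two hydrogens and nothing else on it, S7 stands in the middle with a formal plus charge, and O3 at the other end carries a formal minus charge. The second partner is an unsaturated aldehyde with a trans double bond between C9 and C4. C9 bears one hydrogen and the aldehyde group. C4 bears one hydrogen and a furan ring, joined through the ring carbon next to the furan oxygen. The aldehyde group and the furan ring stay attached where they were, and the drawing shows each of them unchanged.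

The way round is fixed by the drawing: the methylene carbon C1 goes onto C9, the carbon with the aldehyde group, and O3 goes onto C4, the carbon with the furan ring. The product has a new saturated five-membered ring made of C9, C1, S7, O3 and C4, with both formal charges gone. C1 is now a ring methylene between C9 and S7, and S7 is a neutral sulfur with O3 as its other neighbour. C9 keeps its aldehyde group and C4 its furan ring, each with one hydrogen, and both carbons are drawn as stereocentres.

Electronic energies in the gas phase, barriers from the separated molecules; both levels on geometries from B3LYP-D3(BJ)/def2-SVP. The transition state computed for this step is the exo one. 16.9 kcal/mol at B3LYP/def2-SVP, 8.6 kcal/mol at B3LYP-D3(BJ)/def2-SVP: this step's barrier moves by -8.3 kcal/mol between the two. In its class, 423 steps computed alike, the same change comes to -10.3 kcal/mol in the median and to between -12.4 kcal/mol and -8.1 kcal/mol in eight of ten: this step lies inside that span. Add the class's median to a barrier at B3LYP/def2-SVP: in eight of ten or more of these steps the sum lay within 2.2 kcal/mol of the barrier at B3LYP-D3(BJ)/def2-SVP; on a next step of the class allow for as much. Tried on this step: 6.6 kcal/mol expected, 8.6 kcal/mol found at B3LYP-D3(BJ)/def2-SVP: off by 2.0 kcal/mol, inside the allowance. A basis as small as def2-SVP describes oxidised sulfur poorly. B3LYP-D3(BJ)/def2-SVP puts this step's barrier too low: on the same geometries ωB97M-V/def2-TZVP gives 19.5 kcal/mol.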